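At the reactant end of the path stands `C[Se@@:5](=[O:7])[C:2](C)(C)[CH2:6]CCC#N`. Its selenium atom Se5 carries a methyl group, the doubly bonded oxygen O7 and the carbon C2. C2 bears two methyl groups and C6, and C6 bears H6, a second hydrogen and a chain that ends in a cyano group. In this structure O7 is bonded to Se5 alone and H6 to C6 alone, and the chain of bonds from O7 to H6 runs over Se5, C2 and C6.

The reaction as drawn is `C[Se@@:5](=[O:7])[C:2](C)(C)[CH2:6]CCC#N>>C[Se:5][OH:7].C[C:2](C)=[CH:6]CCC#N`. As drawn, from left to right, this step is a selenoxide syn elimination. On the right-hand side the former H6 sits on O7, and Se5 still carries its methyl group and O7. C2 and C6 are joined by a double bond, with the two methyl groups on C2 and the chain on C6. H6-O7 forms, H6-C6 breaks and C2-Se5 breaks. C6-C2 rises to a double bond, and Se5-O7 drops to a single bond. H6, O7, Se5, C2 and C6 are the reacting atoms, and at the transition state they form a ring of five atoms. The drawing leaves open how high the path climbs, where its transition state lies and how the bond changes are timed against each other.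

Unless something else is named, an energy here is an electronic energy at B3LYP-D3(BJ)/def2-SVP in the gas phase and a barrier is counted from the minimum at the reactant end of the path. By bond order is meant the Wiberg bond order in the IAO basis. Attention goes to H6, with its links to C6 and O7, and to C2-Se5: 3% of the way along the stretch of the path in which the bonds change, the electronic energy at B3LYP-D3(BJ)/def2-SVP in the gas phase lies 3.7 kcal/mol above the minimum at the reactant end of the path; H6-O7 measures 2.00 Å (bond order 0.05), H6-C6 measures 1.11 Å (0.89), C2-Se5 measures 2.20 Å (0.72).

Where does the transition state lie? The transition state is reached at 55% of the stretch of the path in which the bonds change. Judged by how far the bond changes have come at the transition state, 45% on average (under 40% early, over 60% late), the transition state is central; the per cent of the stretch says where it lies on the way, which is another measure.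

How high does the path climb? The calculation gives a barrier that comes to 14.7 kcal/mol above the minimum at the reactant end of the path, in electronic energy at B3LYP-D3(BJ)/def2-SVP in the gas phase. Beside it stands a barrier that comes to 23.3 kcal/mol above the minimum at the reactant end of the path, in electronic energy at ωB97M-V/def2-TZVP//B3LYP-D3(BJ)/def2-SVP in the gas phase.

Do H6-C6 and H6-O7 change together or one after the other? Along the path H6-C6 and H6-O7 change together. At the transition state, H6-C6 and H6-O7 are about equally far along. The path has a single stage.

Where on the stretch does C2-Se5 reach the middle of its change? C2-Se5 reaches half of its change at 55% of the stretch of the path in which the bonds change.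

The bonds to look at now are H6-O7, H6-C6 and C2-Se5: 74% of the way along the stretch of the path in which the bonds change, the electronic energy at B3LYP-D3(BJ)/def2-SVP in the gas phase lies 3.9 kcal/mol above the minimum at the reactant end of the path; H6-O7 measures 1.00 Å (bond order 0.74), H6-C6 measures 1.72 Å (0.12), C2-Se5 measures 2.68 Å (0.14). At 74% of that stretch the path is not yet at its end: the energy there lies 15.6 kcal/mol above the minimum at the product end of the path. The step has a -11.7 kcal/mol reaction energy between the minima at the two ends of the path, in electronic energy at B3LYP-D3(BJ)/def2-SVP in the gas phase.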